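`[CH:4]#[N+:3][CH2-:5].C/[CH:2]=[CH:7]/C(F)(F)F>>C[C@H:2]1[CH2:5][N:3]=[CH:4][C@@H:7]1C(F)(F)F`

`[CH:4]#[N+:3][CH2-:5].C/[CH:7]=[CH:2]/C>>C[C@@H:7]1[CH:4]=[N:3][CH2:5][C@H:2]1C`

Each of the two reactions drawn here, read from left to right, is a 1,3-dipolar cycloaddition of a nitrile ylide to an alkene.

One group separates the trifluoromethyl member from the methyl member: the alkene carbon C7 carries a trifluoromethyl group in the trifluoromethyl member and a methyl group in the methyl member. The rest of the drawing is shared. Both members use the same nitrile ylide, a three-atom chain with C4 at one end carrying a single hydrogen, N3 in the middle, and C5 as the methylene end. The other alkene carbon, C2, bears a methyl group in both members. Two bonds form, C4-C7 and C5-C2, while C7-C2 drops to a single bond and N3-C4 drops from a triple to a double bond. No bond is drawn as breaking. The changed group sits directly on C7, an atom that gains a new bond. Each product is a five-membered ring of four carbons and one nitrogen, made up of C2, C5, N3, C4 and C7, and the ring holds one carbon-nitrogen double bond. The methyl member's product has two methyl groups on neighbouring ring carbons. The trifluoromethyl member's product has one methyl group and one trifluoromethyl group in those places.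

Gaps of 1.0 kcal/mol or less are left uncalled; the barriers are told in electronic energy, in the gas phase; the two barriers have one kind of zero: the separated molecules; both levels are asked on one set of geometries, optimised at B3LYP-D3(BJ)/def2-SVP.

At M06-2X/def2-TZVP, the trifluoromethyl member has a barrier of 5.6 kcal/mol and the methyl member one of 10.8 kcal/mol: the two lie 5.2 kcal/mol apart, and the trifluoromethyl member has the lower barrier.

The barriers at ωB97M-V/def2-TZVP are 5.7 kcal/mol for the trifluoromethyl member and 10.5 kcal/mol for the methyl member: the trifluoromethyl member has the lower one, by 4.8 kcal/mol.

From M06-2X/def2-TZVP to ωB97M-V/def2-TZVP the trifluoromethyl member's barrier moves by +0.1 kcal/mol and the methyl member's by -0.3 kcal/mol; the methyl member's barrier less the trifluoromethyl member's makes a gap of +5.2 kcal/mol before the change and of +4.8 kcal/mol after, a move of 0.4 kcal/mol.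

With 72 pairs of 93 reactions of this class counted, barriers move by 0.3 kcal/mol in the median, gaps by 0.2 kcal/mol, each taken without its sign; in eight of ten pairs the gap moves by 0.4 kcal/mol at most; among the 62 pairs with a called gap at M06-2X/def2-TZVP the order is the same at ωB97M-V/def2-TZVP for 59, the other way round for none and too close to call for 3; the count holds this pair too.

Turning to a further pair of the class, what the gap is at M06-2X/def2-TZVP serves as the estimate at ωB97M-V/def2-TZVP, and 0.4 kcal/mol is what eight of ten keep within; the barriers themselves move somewhat further: 0.3 kcal/mol in the median against 0.2 kcal/mol, less than twice as far; these numbers leave aside how near either level comes to the truth.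

For this pair the gap's move is 0.4 kcal/mol: within the 0.4 kcal/mol of eight in ten; the trifluoromethyl member has the lower barrier at M06-2X/def2-TZVP and at ωB97M-V/def2-TZVP alike: the order holds.

How often such an estimate holds was counted on some computed cases of the class; for further cases it may hold less often.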